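`Fc1ccc([C:5]#[N+:6][CH2-:7])cc1.FC(F)C[C:4]#[CH:8]>>Fc1ccc([C:5]2=[N:6][CH2:7][C:4](CC(F)F)=[CH:8]2)cc1`

`Fc1ccc([C:5]#[N+:6][CH2-:7])cc1.COC(=O)OC[C:4]#[CH:8]>>COC(=O)OC[C:4]1=[CH:8][C:5](c2ccc(F)cc2)=[N:6][CH2:7]1`

The pair shown is made of two reactions of a single class: from left to right as drawn, a 1,3-dipolar cycloaddition of a nitrile ylide to an alkyne each time.

The single change between the two structures lies in the alkyne: the difluoromethyl member carries a difluoromethyl group where the methoxycarbonyloxy member carries a methoxycarbonyloxy group. On the left-hand side of each reaction stand two separate molecules. One is the nitrile ylide, the same in both members: C5 bears a fluorophenyl ring and is triply bonded to N6, and N6 is joined to the methylene carbon C7, with a formal plus charge on N6 and a formal minus charge on C7. The other is a terminal alkyne, with C8 at its open end, bearing hydrogen, and C4 at its inner end, bearing a methylene carbon. On the right-hand side of each reaction stands one molecule, with a five-membered ring and no formal charges. The ring runs C5, N6, C7, C4, C8. Two bonds are new there: C5-C8 forms and C7-C4 forms. No link between two atoms is gone; C8-C4, triple on the left, is a double bond in the ring, and the triple bond of the ylide is a double bond there too, between the ring nitrogen and the carbon bearing the fluorophenyl ring. The changed group stands on none of the atoms whose bonds change. On both sides one methylene carbon stands between it and C4, and that methylene carbon holds the group through carbon in the difluoromethyl member and through oxygen in the methoxycarbonyloxy member.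

The same structures, optimised at B3LYP-D3(BJ)/def2-SVP, are used for both kinds of energy, and the harmonic frequencies come from that level; a difference of 1.0 kcal/mol or less is too close to call; above that, the lower reaction energy is the more negative or less positive one; a reaction energy is, for both members, the difference between the separate, relaxed molecules of the two sides, left-hand side subtracted from right-hand side; the level B3LYP-D3(BJ)/def2-SVP and the gas phase are common to the four reaction energies; each free energy is that of ideal gases at 1 atm and 298.15 K; where two molecules become one, the free motion of two is traded for vibration in one, and the entropy so lost puts the reaction energy in free energy above the electronic one.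

The difluoromethyl member's reaction energy in electronic energy amounts to -94.9 kcal/mol, the methoxycarbonyloxy member's to -96.6 kcal/mol; the methoxycarbonyloxy member's reaction energy is the lower of the two, by 1.7 kcal/mol.

In free energy, -75.8 kcal/mol is computed as the reaction energy of the difluoromethyl member, -77.3 kcal/mol as that of the methoxycarbonyloxy member: the methoxycarbonyloxy member is lower in reaction energy by 1.5 kcal/mol.

The methoxycarbonyloxy member's reaction energy less the difluoromethyl member's equals the energy of an exchange on paper, in which the methoxycarbonyloxy member's reaction runs forwards and the difluoromethyl member's backwards.

The difluoromethyl member's reaction energy shifts by +19.1 kcal/mol between electronic energy and free energy; the methoxycarbonyloxy member's shifts by +19.3 kcal/mol; with its sign, the difference is -1.7 kcal/mol before and -1.5 kcal/mol after the change, 0.2 kcal/mol apart.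

The count for this class covers 175 pairs built from 187 reactions: the median shift of a reaction energy is 19.3 kcal/mol in size, the median change of a difference 0.4 kcal/mol; eight in ten differences change by 0.8 kcal/mol or less; a lower member is named in electronic energy in 99 pairs; in free energy that member stays lower in 82, gives way in none, and the call is too close in 17; this pair was itself counted.

In the case of one more pair from this class, no correction is applied: the difference in electronic energy is taken over in free energy, and eight times out of ten that misses by 0.8 kcal/mol or less; in 82 of the 99 ranked pairs the lower member stays the same; one reaction energy alone shifts by 19.3 kcal/mol in the median, at least double the 0.4 kcal/mol of a difference; the 0.8 kcal/mol reflects how the differences scatter, not how accurate the harmonic treatment is.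

The rule, applied to this pair, misses by 0.2 kcal/mol, within the 0.8 kcal/mol allowed; in electronic energy as in free energy, the lower reaction energy belongs to the methoxycarbonyloxy member.

How often such an estimate holds was counted on some computed cases of the class; for further cases it may hold less often.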